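`C[CH:2]=[O:1].C[C:7]1=N[C:5]1(C)[OH:3]`

How much does the barrier of this step depend on the calculation behind it, and what do I allow on a next step of its kind?

Let us start with the drawing, where a methyl group and a hydrogen sit on the carbonyl carbon C2, a methyl group sits on C7, and a methyl group and the hydroxyl oxygen O3 sit on C5: `C[CH:2]=[O:1].C[C:7]1=N[C:5]1(C)[OH:3]>>C[CH:2]([OH:1])/[C:7](C)=N\[C:5](C)=[O:3]`. The bonds that change in this step: a carbon-carbon bond forms, a hydrogen-oxygen bond forms, a carbon-carbon bond breaks, a hydrogen-oxygen bond breaks, a carbon-oxygen single bond becomes a double bond and a carbon-oxygen double bond becomes a single bond; the members of its class, steps that start from two molecules, drawn from a public data set and recomputed here, share this pattern. For the class it counts which bonds change and which of them share an atom, nothing else in the molecules; no member has more than 10 non-hydrogen atoms.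

The left-hand molecule is acetaldehyde, with its double bond between C2 and O1. Its partner is a three-membered ring of C7, C5 and one nitrogen, with a double bond from C7 to that nitrogen and a single bond from the nitrogen to C5; the hydrogen H3 sits on O3. In the step, C2-C7 forms and C5-C7 breaks, which opens the ring. O3-H3 breaks and O1-H3 forms, carrying H3 from one oxygen to the other. C5-O3 rises to a double bond and C2-O1 drops to a single bond. At the saddle point the reacting atoms form a ring of six atoms. The product is an open chain with the nitrogen between C7 and C5, in which C2 bears the new hydroxyl group and C5 is the carbon of a carbonyl group on that nitrogen.

Electronic energies in the gas phase, barriers from the separated molecules; both levels on geometries from B3LYP-D3(BJ)/def2-SVP. Between M06-2X/def2-TZVP and ωB97M-V/def2-TZVP this step's barrier moves by +0.3 kcal/mol: from 30.7 kcal/mol to 31.0 kcal/mol. For that change the class's median is +1.4 kcal/mol over 119 steps computed alike; eight of ten lie between -0.2 kcal/mol and +2.2 kcal/mol; this step lies inside that span. A median move of +1.4 kcal/mol is less than the scatter around it: the allowance counts for more than the median; for a next step computed alike expect the barrier at ωB97M-V/def2-TZVP within 1.6 kcal/mol of its barrier at M06-2X/def2-TZVP plus the class's median: in the class itself that held for eight of ten or more of the steps. Left as it stands, this step's 30.7 kcal/mol at M06-2X/def2-TZVP lies 0.3 kcal/mol from its barrier at ωB97M-V/def2-TZVP; with the median added the sum reads 32.1 kcal/mol and misses by 1.1 kcal/mol: within the allowance; on this step the median added makes the miss larger, not smaller. The 119 steps counted include this step.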